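Question: what does "the barrier" mean for the cycloaddition `COC/[CH:5]=[CH:8]/[CH:4]=[CH2:9].O=[N+]([O-])[CH:1]=[CH2:6]>>COC[C@H:5]1[CH:8]=[CH:4][CH2:9][CH2:6][C@H:1]1[N+](=O)[O-]`, and how does its value depend on how it is quoted?

Two bonds have to be made: C9-C6 forms and C5-C1 forms. No bond is broken outright. C9-C4, C8-C5 and C6-C1 each drop to a single bond, and C4-C8 rises to a double bond. The diene `[CH2:9]=[CH:4]/[CH:8]=[CH:5]/COC` carries a methoxymethyl group on C5, and `[CH2:6]=[CH:1][N+](=O)[O-]` carries the nitro group on C1, so the two substituted carbons become neighbours in the product `COC[C@H]1C=CCC[C@H]1[N+](=O)[O-]`. At the transition state the reacting atoms form a ring of six atoms, and the shape is endo.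

How high does this one saddle point lie, and by which measure? A convention comes before any energy: the level is ωB97M-V/def2-TZVP//B3LYP-D3(BJ)/def2-SVP in the gas phase and the energies are given in electronic energy, unless something else is named; a barrier is counted from the separated molecules. On that footing the calculation finds an 11.9 kcal/mol barrier in electronic energy above the separated molecules at ωB97M-V/def2-TZVP//B3LYP-D3(BJ)/def2-SVP in the gas phase.

Which numbers appear when the kind of energy is changed? Zero-point energy is the vibrational energy that a molecule keeps even in its lowest vibrational state. With it included, the same saddle point stands for a 14.2 kcal/mol barrier in electronic energy with zero-point energy above the separated molecules at ωB97M-V/def2-TZVP//B3LYP-D3(BJ)/def2-SVP in the gas phase. The thermal step leads to a 13.1 kcal/mol barrier in enthalpy above the separated molecules at ωB97M-V/def2-TZVP//B3LYP-D3(BJ)/def2-SVP in the gas phase. The next kind of energy brings a 28.2 kcal/mol barrier in free energy (harmonic, 1 atm) above the separated molecules at ωB97M-V/def2-TZVP//B3LYP-D3(BJ)/def2-SVP in the gas phase. As for the size of that step, going from electronic energy to free energy (harmonic, 1 atm) at B3LYP-D3(BJ)/def2-SVP in the gas phase raises the barrier, counted from the separated molecules, by 16.3 kcal/mol. With the low modes treated differently, the computed value is a 28.5 kcal/mol barrier in free energy (low modes after Grimme, 1 atm) above the separated molecules at ωB97M-V/def2-TZVP//B3LYP-D3(BJ)/def2-SVP in the gas phase.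

What do other levels make of the same geometries? Side by side, on the geometries optimised at B3LYP-D3(BJ)/def2-SVP, the saddle point's and those of the minima on both sides, the barrier in electronic energy above the separated molecules in the gas phase comes to 3.7 kcal/mol at B3LYP-D3(BJ)/def2-SVP, 3.5 kcal/mol at B3LYP-D3(BJ)/6-31G(d), 5.9 kcal/mol at M06-2X/6-31G(d), 10.5 kcal/mol at M06-2X/def2-TZVP and 11.9 kcal/mol at ωB97M-V/def2-TZVP. For the change of basis alone, set against B3LYP-D3(BJ)/def2-SVP, B3LYP-D3(BJ)/6-31G(d)//B3LYP-D3(BJ)/def2-SVP moves the barrier, counted from the separated molecules, by 0.2 kcal/mol, which counts as about the same, both in electronic energy in the gas phase. For the other functional, set against B3LYP-D3(BJ)/def2-SVP, M06-2X/6-31G(d)//B3LYP-D3(BJ)/def2-SVP raises the barrier, counted from the separated molecules, by 2.2 kcal/mol, both in electronic energy in the gas phase. With its bigger basis, set against B3LYP-D3(BJ)/def2-SVP, M06-2X/def2-TZVP//B3LYP-D3(BJ)/def2-SVP raises the barrier, counted from the separated molecules, by 6.8 kcal/mol, both in electronic energy in the gas phase.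

What remains is the standard state, and the harmonic treatment at the other standard state yields a 26.3 kcal/mol barrier in free energy (harmonic, 1 M) above the separated molecules at ωB97M-V/def2-TZVP//B3LYP-D3(BJ)/def2-SVP in the gas phase.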